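In `C=CC[N+:5](=[CH2:8])[O-:7]` the nitrogen N5 carries an allyl group, the oxygen O7 and the unsubstituted methylene carbon C8. In `FC(F)(F)[C:1]#[C:9]C(F)(F)F` each of the two alkyne carbons, C1 and C9, carries a trifluoromethyl group, and the two ends of the triple bond are alike.

What has to happen to reach `C=CC[N:5]1[CH2:8][C:1](C(F)(F)F)=[C:9](C(F)(F)F)[O:7]1`? C8-C1 forms and O7-C9 forms. The product as drawn is a ring of five atoms with a double bond between the two carbons that came from the alkyne.

How high should the climb be? The forecaster reasoned that the two trifluoromethyl groups should make the alkyne a very willing partner for the nitrone. It expected the bare methylene end to meet little hindrance. Against this, the forecaster thought that bending the linear alkyne would cost energy and that the trifluoromethyl groups might get in the way at the oxygen end. For the reaction energy, it expected a large release from trading the pi bonds of alkyne and nitrone for two sigma bonds, which the forecaster judged to be offset only in part by the lost stabilisation of the dipole and by the new ring.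

A convention comes before any energy: unless something else is named, an energy here is an electronic energy at ωB97M-V/def2-TZVP on geometries from B3LYP-D3(BJ)/def2-SVP in the gas phase, and a barrier is counted from the separated molecules. For this saddle point the calculation finds a barrier in electronic energy above the separated molecules at ωB97M-V/def2-TZVP//B3LYP-D3(BJ)/def2-SVP in the gas phase that comes to 1.5 kcal/mol. On that climb, the blind forecast of 13.0 kcal/mol for the barrier in electronic energy above the separated molecules at ωB97M-V/def2-TZVP//B3LYP-D3(BJ)/def2-SVP in the gas phase was 11.5 kcal/mol too high. The two sides of the step are separated by a -60.0 kcal/mol reaction energy in electronic energy between the separate, relaxed molecules of the two sides at ωB97M-V/def2-TZVP//B3LYP-D3(BJ)/def2-SVP in the gas phase. The blind forecast of -42.0 kcal/mol for the reaction energy in electronic energy between the separate, relaxed molecules of the two sides at ωB97M-V/def2-TZVP//B3LYP-D3(BJ)/def2-SVP in the gas phase was 18.0 kcal/mol too high.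

From where else can the same saddle point be counted? The two partners form a complex on their way, and from that starting point there is a barrier in electronic energy above the complex of the two partners at ωB97M-V/def2-TZVP//B3LYP-D3(BJ)/def2-SVP in the gas phase that comes to 7.9 kcal/mol.

How far apart do the two zeros lie at the level of the geometries? There, counted from the complex of the two partners the barrier in electronic energy at B3LYP-D3(BJ)/def2-SVP in the gas phase is 9.6 kcal/mol higher than counted from the separated molecules. The depth of the complex is no sharp number here: in a double-zeta basis close partners borrow each other's basis functions, and that lowers both the complex and the transition state by a few kcal/mol against the separated molecules.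

What do other levels make of the same geometries? Side by side, on the geometries optimised at B3LYP-D3(BJ)/def2-SVP, the saddle point's and those of the minima on both sides, the barrier in electronic energy above the separated molecules in the gas phase comes to -3.8 kcal/mol at B3LYP-D3(BJ)/def2-SVP, 2.4 kcal/mol at B3LYP-D3(BJ)/def2-TZVP, -4.7 kcal/mol at PBE0-D3(BJ)/def2-SVP, 1.7 kcal/mol at ωB97X-D/6-311+G(d,p) and 1.5 kcal/mol at ωB97M-V/def2-TZVP. With the basis changed, set against B3LYP-D3(BJ)/def2-SVP, B3LYP-D3(BJ)/def2-TZVP//B3LYP-D3(BJ)/def2-SVP raises the barrier, counted from the separated molecules, by 6.2 kcal/mol, both in electronic energy in the gas phase. With the functional changed, set against B3LYP-D3(BJ)/def2-SVP, PBE0-D3(BJ)/def2-SVP//B3LYP-D3(BJ)/def2-SVP moves the barrier, counted from the separated molecules, by 0.9 kcal/mol, which counts as about the same, both in electronic energy in the gas phase. Finally, set against B3LYP-D3(BJ)/def2-SVP, ωB97X-D/6-311+G(d,p)//B3LYP-D3(BJ)/def2-SVP raises the barrier, counted from the separated molecules, by 5.6 kcal/mol, both in electronic energy in the gas phase.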